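Start at the reactant end of the path, before any bond has started to change: two molecules, and everything I need to keep track of is in the labelled drawing, `O=C1CC[CH:10]=[C:4]1Br.C[C:5](=[O:3])[O:8][OH:7]>>O=C1CC[C@H:10]2[C@:4]1(Br)[O:7]2.C[C:5]([OH:3])=[O:8]`. As drawn, from left to right, this step is an epoxidation of an alkene by a peracid (the Prilezhaev reaction).

The alkene is `O=C1CC[CH:10]=[C:4]1Br`, a five-membered ring made of a ketone carbon, two methylenes and the two alkene carbons. Now what sits on those alkene carbons. C4 carries the bromine, is bonded directly to the ketone carbon and has no hydrogen. C10 carries one hydrogen and is bonded to a ring methylene, and two methylenes lie between it and the ketone carbon. The other molecule is the peracid `C[C:5](=[O:3])[O:8][OH:7]`. C5 carries a methyl group, is double-bonded to O3 and single-bonded to O8. O8 is bonded to O7, and H7 is bonded to O7.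

Bookkeeping for the step. Three bonds form: C10-O7, C4-O7 and H7-O3. Two bonds break: O7-H7 and O7-O8. Three further bonds change order: the C10-C4 double bond drops to a single bond, C5-O3 drops to a single bond, and O8-C5 rises to a double bond.

Now the same thing atom by atom, for when I reread this. O7 starts bonded to H7 and O8 and ends bonded to C10 and C4. H7 starts on O7 and ends on O3. O3 starts as the carbonyl oxygen of the peracid and ends as the hydroxyl oxygen of `C[C:5](=[O:8])[OH:3]`, which is acetic acid. O8 starts as a peroxide oxygen and ends as the carbonyl oxygen of that acid. The methyl group stays on C5 on both sides.

The ring ends up as `O=C1CC[C@H:10]2[C@:4]1(Br)[O:7]2`. C4 keeps its bromine and its bond to the ketone carbon, C10 keeps its hydrogen, and O7 bridges the two as an epoxide fused to the five-membered ring, with C10 and C4 both drawn as stereocentres. All of this is one step with one saddle point, and the path runs down from that point to both ends.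

Energies are electronic, at B3LYP-D3(BJ)/def2-SVP in the gas phase, counted from the complex of the two partners; how far a bond has come means the share made of its change in Wiberg bond order between the path's two ends. The step has a barrier of 25.5 kcal/mol and a reaction energy of -42.6 kcal/mol. The saddle point has C10-O7 at 1.84 Å (bond order 0.43), C4-O7 at 2.27 Å (bond order 0.20), H7-O3 at 1.62 Å (bond order 0.16), O7-H7 at 1.02 Å (bond order 0.70) and O7-O8 at 1.82 Å (bond order 0.51). On the mean the several forming and breaking bonds have come 28% of their way at the saddle point; the 120 steps of its class computed alike show a median of 28%, eight of ten between 23% and 32%: this step lies inside that span. Of these steps the half with a reaction energy of -52.6 kcal/mol or under has its saddle points at a median of 27%, the other half at 29%: in this class the bonds have come less far at the saddle points of the more downhill steps; this step is of the less downhill half. Three classes computed alike, in the order of their median reaction energies, each with that median and with the median of how far the bonds have come at its saddle points: this step's own class, 120 steps: -52.6 kcal/mol, 28%; 434 steps of the kind a 1,3-dipolar cycloaddition of an azide to an alkene: -21.0 kcal/mol, 35%; 58 steps of the kind a 1,5-electrocyclisation of a vinyldiazo compound to a 3H-pyrazole: -2.4 kcal/mol, 41%. In this step's class the bonds have come within 5 points of the class's median in eight of ten or more of the steps: so much to allow for on a next step of the class; less far the more downhill that next step is. At the more reliable ωB97M-V/def2-TZVP the median reaction energy for the 1,5-electrocyclisation of a vinyldiazo compound to a 3H-pyrazole would be about -9 kcal/mol in place of -2.4 kcal/mol.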